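Here is the step: `CC[N+:4](=[CH2:2])[O-:9].C[CH:5]=[S:3]>>CC[N:4]1[CH2:2][S:3][C@H:5](C)[O:9]1`. You have to make two new bonds, C2-S3 and O9-C5. The step drawn here, read from left to right, is a 1,3-dipolar cycloaddition of a nitrone to a thiocarbonyl group. Partner A is `[CH2:2]=[N+:4]([O-:9])CC`, which bears C2, N4 and O9, and partner B is `C[CH:5]=[S:3]`, which bears S3 and C5.

Now read the drawing. C2-N4 drops to a single bond, and S3-C5 drops to a single bond. C2 is a methylene end, N4 carries the ethyl group, and C5 carries a methyl group. N4, C2, S3, C5 and O9 end up in one ring of five atoms. What is open? How long are the new contacts at the saddle point, where does that point lie between the two ends, and how high is the climb?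

Take the endo transition state, with methyl as the reference group: the optimised structure has 2.60 Å for C2-S3 and 2.05 Å for O9-C5 at the transition state. For comparison, the finished ring has a C2-S3 distance of 1.87 Å at the product end of the path and an O9-C5 distance of 1.45 Å.

Next, the bonding itself. Bond orders are Wiberg bond orders in the IAO basis and charges are IAO charges, at B3LYP-D3(BJ)/def2-SVP. How far has each new bond come? C2-S3 stands at 24% of its change in bond order at the transition state, and O9-C5 stands at 32% of its change in bond order. The bonds already present at this point show a bond order of 1.50 for C2-N4, a bond order of 1.53 for S3-C5 and a bond order of 1.20 for N4-O9. Where does that put the saddle point? This is an early transition state. How many stages does the change take? Along the path the bonds change in one stage.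

Which pair of frontier orbitals lies closer in energy? The gap from the HOMO of partner B to the LUMO of partner A at B3LYP-D3(BJ)/def2-SVP, 5.4 eV, is larger than the gap from the HOMO of partner A to the LUMO of partner B at B3LYP-D3(BJ)/def2-SVP, 3.9 eV. Does charge move between the partners? On O9 you find a charge of -0.50 e on O9 at the reactant end of the path and then a charge of -0.43 e on O9 at the transition state. On S3 you find a charge of -0.12 e on S3 at the reactant end of the path and then a charge of -0.19 e on S3 at the transition state.

Now the energies. Unless something else is named, an energy here is a free energy (harmonic, 1 atm) at PBE0-D3(BJ)/def2-TZVP on geometries from B3LYP-D3(BJ)/def2-SVP in the gas phase, and a barrier is counted from the complex of the two partners. Bending each partner into shape has a price: the electronic distortion energy of partner B at B3LYP-D3(BJ)/def2-SVP in the gas phase, 5.6 kcal/mol, is smaller than that of partner A, 8.2 kcal/mol. Against that stands an electronic interaction energy of -20.7 kcal/mol between the two distorted partners at the transition state at B3LYP-D3(BJ)/def2-SVP in the gas phase. How high is the climb? The calculation gives a barrier in free energy (harmonic, 1 atm) above the complex of the two partners at PBE0-D3(BJ)/def2-TZVP//B3LYP-D3(BJ)/def2-SVP in the gas phase that comes to 3.4 kcal/mol. And where does the step end? It ends with a -21.5 kcal/mol reaction energy in free energy (harmonic, 1 atm) between the minima at the two ends of the path at PBE0-D3(BJ)/def2-TZVP//B3LYP-D3(BJ)/def2-SVP in the gas phase.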